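`C[C:1](=[CH2:9])[C:6](F)=[CH2:5].FC(F)[CH:4]=[O:3]`

Both reactions start from the same diene, `[CH2:9]=[C:1](C)[C:6](=[CH2:5])F`, and both join it to an aldehyde through the same reacting atoms. The diene offers the four-carbon chain C5, C6, C1, C9, with fluorine on C6 and a methyl group on C1; the aldehyde offers C4 and O3. Drawn for the difluoromethyl member, the reaction is `C[C:1](=[CH2:9])[C:6](F)=[CH2:5].FC(F)[CH:4]=[O:3]>>C[C:1]1=[C:6](F)[CH2:5][C@H:4](C(F)F)[O:3][CH2:9]1`. C5-C4 forms, C9-O3 forms, and a ring of six atoms closes with O3 as its one oxygen. Around that ring the drawn bonds shift: C6-C1 rises to a double bond, C5-C6 drops to a single bond, C1-C9 drops to a single bond and C4-O3 drops to a single bond.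

The one change is the group on C4: a difluoromethyl group in `[O:3]=[CH:4]C(F)F` and a cyclobutyl group in `[O:3]=[CH:4]C1CCC1`. Every other atom of the two reactions stays as it was. The varied group is attached directly to an atom that gains a bond, and O3, the neighbour of that atom, gains the other new bond. What does this exchange do to the barrier? How far has each new bond come at the transition state, what charge sits on C4 there, and how evenly do the bonds change? Where does each reaction end?

Energies are given in electronic energy at ωB97M-V/def2-TZVP//B3LYP-D3(BJ)/def2-SVP in the gas phase and a barrier is counted from the separated molecules, unless something else is named. For this pair of aldehydes, from the difluoromethyl member to the cyclobutyl member the barrier in electronic energy above the separated molecules at ωB97M-V/def2-TZVP//B3LYP-D3(BJ)/def2-SVP in the gas phase goes up by 5.1 kcal/mol, from 19.0 kcal/mol to 24.1 kcal/mol.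

Now the transition states, with the bonds taken one at a time. The charges are IAO charges and the bond orders are of Wiberg's kind, in the IAO basis, at B3LYP-D3(BJ)/def2-SVP. C5-C4 forms at the carbon that carries the varied group, and the question for this bond is how it stands against C9-O3, the bond at the oxygen. In the difluoromethyl member, C5-C4 is further along than C9-O3 at the transition state of the difluoromethyl member. Across the pair, the two members are about the same in the mean share of their change in bond order that the two forming bonds have made, the charge on C5, the charge on C9 and the charge on O3, all at the transition state. At the atom that carries the varied group, the charge on C4 at the transition state of the cyclobutyl member, 0.17 e, is more positive than that at the transition state of the difluoromethyl member, 0.14 e.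

How evenly do the two new bonds change in each member? The synchronicity at the transition state of the cyclobutyl member, 0.84, is larger than that at the transition state of the difluoromethyl member, 0.75.

Each reaction ends in its own ring, `CC1=C(F)C[C@H](C(F)F)OC1` for the difluoromethyl member and `CC1=C(F)C[C@H](C2CCC2)OC1` for the cyclobutyl member. Between the two sides of each reaction, the reaction energy in electronic energy between the separate, relaxed molecules of the two sides at ωB97M-V/def2-TZVP//B3LYP-D3(BJ)/def2-SVP in the gas phase for the difluoromethyl member, -34.1 kcal/mol, is lower than that for the cyclobutyl member, -28.8 kcal/mol.

Set beside the opening pair of barriers, the barrier in electronic energy above the separated molecules at B3LYP-D3(BJ)/def2-SVP in the gas phase for the cyclobutyl member, 18.3 kcal/mol, is higher than that for the difluoromethyl member, 12.7 kcal/mol.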